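Let us begin with what the forecaster could see: the structures, the bonds that change, the level and the medium. It could see no number of any kind, and neither should we for the next few minutes. So we put the step on the board as drawn: `C[C:4](C)(/[CH:2]=[CH:8]/c1ccccn1)[O:5][C:9]#[N:3]>>C[C:4](C)=[CH:2][C@@H:8](c1ccccn1)[N:3]=[C:9]=[O:5]`

As drawn, from left to right, this step is a [3,3]-sigmatropic rearrangement of an allylic cyanate or thiocyanate to an isocyanate or isothiocyanate.

Let us read the drawing slowly. C4 carries two methyl groups and O5, and O5 is joined to C9, which is triple-bonded to N3. C4 is also joined to C2, C2 is double-bonded to C8, and C8 carries the pyridine ring. In the same step N3-C8 forms and O5-C4 breaks. C2-C8 drops to a single bond, N3-C9 drops to a double bond, C4-C2 rises to a double bond, and C9-O5 rises to a double bond. We can trace the six atoms on the board: C4, O5, C9, N3, C8 and C2. At the transition state they form a ring.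

Now the forecaster's thinking, in its own order. The forecaster reasoned that the two methyl groups on C4 would stabilise positive charge as O5-C4 lengthens. The forecaster judged that the pyridyl ring on C8 would stabilise the partial charge developing at C8. The forecaster inferred a barrier from these two effects. The forecaster thought that O5-C4 would break easily and that charge separation would be well tolerated. It expected both bonds to be stretched at the transition state. It expected N3-C8 to stay slightly longer than O5-C4, since N3 would be approaching a conjugated carbon. The forecaster reasoned that the downhill run of the step would pull the saddle toward the reactant. The forecaster concluded that the near-equal extension of both bonds should still make the transition state central.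

Now we turn to the calculation, and to the energies. Here, what follows is electronic energy at M06-2X/def2-TZVP on geometries from B3LYP-D3(BJ)/def2-SVP in the gas phase, with each barrier counted from the minimum at the reactant end of the path, wherever nothing else is named. For the step as a whole, the calculation reports a -19.4 kcal/mol reaction energy in electronic energy between the minima at the two ends of the path at M06-2X/def2-TZVP//B3LYP-D3(BJ)/def2-SVP in the gas phase.

How high is the pass between the two ends? On the geometries optimised at B3LYP-D3(BJ)/def2-SVP, the saddle point's and those of the minima on both sides, the barrier in electronic energy above the minimum at the reactant end of the path in the gas phase comes to 9.2 kcal/mol at B3LYP-D3(BJ)/def2-SVP, 8.6 kcal/mol at B3LYP-D3(BJ)/6-31G(d), 15.4 kcal/mol at ωB97M-V/def2-TZVP, 16.4 kcal/mol at ωB97X-D/def2-SVP and 17.8 kcal/mol at M06-2X/def2-TZVP. The blind forecast of 22.0 kcal/mol for the barrier in electronic energy above the minimum at the reactant end of the path at M06-2X/def2-TZVP//B3LYP-D3(BJ)/def2-SVP in the gas phase proved 4.2 kcal/mol too high.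

Next we look at the geometry of the saddle, taking the bond that breaks. The reactant end has O5-C4 measuring 1.51 Å at the reactant end of the path, and the optimised structure has O5-C4 measuring 2.16 Å at the transition state. The forecast of 2.10 Å for O5-C4 proved 0.06 Å too short, which counts as a hit.

Across the ring, the product end has N3-C8 measuring 1.44 Å at the product end of the path, and the optimised structure has N3-C8 measuring 2.58 Å at the transition state. The forecast of 2.20 Å for N3-C8 proved 0.38 Å too short.

What does the motion across the saddle look like? The structure has a single imaginary frequency of 165i cm-1. O5-C4 makes up 64% of the stretching of the two forming and breaking bonds in the imaginary mode, and N3-C8 makes up 36% of the stretching of the two forming and breaking bonds in the imaginary mode.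

Let us now ask what the electrons are doing in the ring. The charges are IAO charges and the bond orders are of Wiberg's kind, in the IAO basis, at B3LYP-D3(BJ)/def2-SVP. Around the allyl carbons, the transition state holds a C2-C8 bond order of 1.53 at the transition state and a C4-C2 bond order of 1.34. In the unit that migrates, we write down an N3-C9 bond order of 2.39 and a C9-O5 bond order of 1.52. The two ends of that unit then go on the board beside their starting values: O5 with a charge of -0.31 e at the reactant end of the path and O5 with a charge of -0.43 e at the transition state. For the other end we have N3 with a charge of -0.33 e at the reactant end of the path and N3 with a charge of -0.45 e at the transition state.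

Last, we ask how far the two main bonds have travelled. O5-C4 has covered 70% of the way to its product bond order, and N3-C8 has covered 13% of the way to its product bond order. Along the path N3-C8 lags behind O5-C4, and the path runs in one stage. The two forming and breaking bonds have made 41% of their change in bond order on average at the transition state. Concerning the look of the saddle, the blind forecast that the transition state would be central holds: the saddle point is central.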